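What is the barrier for this ring losing its nitrogen, and is it really one number?

Let us start with the drawing, `[CH:4]1=[CH:8][C@H:6](c2ccoc2)[N:9]=[N:7][CH2:1]1`, which shows a six-membered ring of four carbons and two nitrogens. The two nitrogens, N7 and N9, are joined by a double bond. C6 carries a hydrogen and a furan ring, and it stands between N9 and C8. On the other side of the nitrogens, C1 is a methylene group between N7 and C4. C8 and C4 are joined by the ring's carbon-carbon double bond.

Now read the change from the two sides of the reaction, `c1cc([C@H:6]2[CH:8]=[CH:4][CH2:1][N:7]=[N:9]2)co1>>c1cc(/[CH:6]=[CH:8]/[CH:4]=[CH2:1])co1.[N:9]#[N:7]`. C6-N9 and C1-N7 break, and N7 and N9 leave as `N#N`. C6-C8 and C4-C1 rise to double bonds, and C8-C4 drops to a single bond, which gives the diene `C=C/C=C/c1ccoc1`.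

Two questions are open. How high does the saddle point of this step stand above the ring? And how does that figure move when we change what we count as energy, or how we compute it?

We need a convention first: unless something else is named, an energy here is an electronic energy at ωB97M-V/def2-TZVP on geometries from B3LYP-D3(BJ)/def2-SVP in the gas phase, and a barrier is counted from the reactant at its lowest located minimum. For this loss of nitrogen the calculation gives a barrier of 9.3 kcal/mol in electronic energy above the reactant at its lowest located minimum at ωB97M-V/def2-TZVP//B3LYP-D3(BJ)/def2-SVP in the gas phase.

That figure holds bare electronic energy, so the vibrations come next. Counting the zero-point energy brings us to a barrier of 7.6 kcal/mol in electronic energy with zero-point energy above the reactant at its lowest located minimum at ωB97M-V/def2-TZVP//B3LYP-D3(BJ)/def2-SVP in the gas phase. Enthalpy is the next kind, with a barrier of 7.7 kcal/mol in enthalpy above the reactant at its lowest located minimum at ωB97M-V/def2-TZVP//B3LYP-D3(BJ)/def2-SVP in the gas phase. Free energy then comes out as a barrier of 7.4 kcal/mol in free energy (harmonic, 1 atm) above the reactant at its lowest located minimum at ωB97M-V/def2-TZVP//B3LYP-D3(BJ)/def2-SVP in the gas phase.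

The soft vibrations can be handled in another way. The treatment of low modes after Grimme gives each vibration an entropy between that of a harmonic oscillator and that of a free rotor, closer to the rotor the softer the vibration, while zero-point energy and enthalpy stay harmonic. Applied to this step, it yields a barrier of 7.4 kcal/mol in free energy (low modes after Grimme, 1 atm) above the reactant at its lowest located minimum at ωB97M-V/def2-TZVP//B3LYP-D3(BJ)/def2-SVP in the gas phase.

What about the standard state? The harmonic treatment now gives a barrier of 7.4 kcal/mol in free energy (harmonic, 1 M) above the reactant at its lowest located minimum at ωB97M-V/def2-TZVP//B3LYP-D3(BJ)/def2-SVP in the gas phase. With the soft vibrations handled as just described, the calculation arrives at a barrier of 7.4 kcal/mol in free energy (low modes after Grimme, 1 M) above the reactant at its lowest located minimum at ωB97M-V/def2-TZVP//B3LYP-D3(BJ)/def2-SVP in the gas phase.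

One more thing can be varied, the level of theory, and here we return to electronic energy. On the geometries optimised at B3LYP-D3(BJ)/def2-SVP, the saddle point's and those of the minima on both sides, the barrier in electronic energy above the reactant at its lowest located minimum in the gas phase comes to 5.8 kcal/mol at B3LYP-D3(BJ)/def2-SVP, 5.3 kcal/mol at B3LYP-D3(BJ)/6-31G(d), 8.5 kcal/mol at M06-2X/6-311+G(d,p), 9.3 kcal/mol at PBE0-D3(BJ)/def2-SVP and 9.3 kcal/mol at ωB97M-V/def2-TZVP.

Now take the levels one at a time. Set against B3LYP-D3(BJ)/def2-SVP, B3LYP-D3(BJ)/6-31G(d)//B3LYP-D3(BJ)/def2-SVP moves the barrier, counted from the reactant at its lowest located minimum, by 0.5 kcal/mol, which counts as about the same, both in electronic energy in the gas phase. Next, set against B3LYP-D3(BJ)/def2-SVP, M06-2X/6-311+G(d,p)//B3LYP-D3(BJ)/def2-SVP raises the barrier, counted from the reactant at its lowest located minimum, by 2.7 kcal/mol, both in electronic energy in the gas phase. Finally, set against B3LYP-D3(BJ)/def2-SVP, PBE0-D3(BJ)/def2-SVP//B3LYP-D3(BJ)/def2-SVP raises the barrier, counted from the reactant at its lowest located minimum, by 3.4 kcal/mol, both in electronic energy in the gas phase.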